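For the step `O=S(Nc1c(cc(Cl)cc1)Cl)(c1c(O)c(c(c2ccoc12)OC)[C@](OC)([O-:2])[NH+:9]1CCCC1)=O.[nH:3]1cccc[c:7]1=[O:8]>>O([C@](c1c(OC)c2c(c(S(=O)(Nc3c(cc(cc3)Cl)Cl)=O)c1O)occ2)([N:9]1CCCC1)[OH:2])C.c1c[c:7]([n:3]cc1)[OH:8]`, what is the barrier, and how long are N3-H3 and H9-O8 at the saddle point?

The forecaster pictured one cyclic event, with the pyridone as a bifunctional shuttle. It pictured the pyridone lying across the substrate, with H3 facing O2 and O8 facing H9. What happens here is a proton relay by way of 2-pyridone which converts a zwitterionic tetrahedral adduct into the neutral one. In the substrate O2 bears the negative charge and N9 the positive one, and both sit on one carbon, which also bears a methoxy group. N9 belongs to a five-membered ring. Two bonds form, O2-H3 and H9-O8, and two break, N9-H9 and N3-H3. O8-C7 drops to a single bond.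

The forecaster reasoned that separated charges in the substrate would be poorly supported. It thought that the alkoxide should be a very strong base, and that the ammonium should be a strong acid. It judged that the neighbouring ring hydroxyl might temper the alkoxide, but that this should change little. The forecaster assumed that the free energy correction should add little to the barrier, since the two molecules would be held together at the beginning. It reasoned that loss of proton zero-point energy at the saddle point should shrink the barrier further. The forecaster inferred its estimate of the barrier from these points. The forecaster expected an early, asynchronous transition state. It reasoned that the alkoxide should pull on H3, and that N3-H3 should be the stretched bond. It thought that H9 should remain some way from O8, and that O8 should grow more basic as anion character developed on the pyridone.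

Both geometries and energies were computed with OrbMol v2 (a neural network potential). Counting starts at the reactant-side minimum, in gas-phase free energy (298 K and 1 atm, low modes after Grimme), if nothing else is said; at the reactant end the molecules form one complex. The computed balance of the step is a reaction energy of -1.5 kcal/mol between the minima at either end, where the products stay together as one complex. The step has a barrier that comes to 1.1 kcal/mol. The blind guess of 3.0 kcal/mol for the barrier proved 1.9 kcal/mol too high. The barrier rests on one starting conformer.

Bond orders are Wiberg values, computed with GFN2-xTB. Now the proton H3. The reactant has N3-H3 at 1.05 Å at the path's start. The calculation then has N3-H3 with a bond order of 0.38 at the saddle point, with an N3-H3 separation of 1.33 Å at the saddle point. The forecast of 1.25 Å for N3-H3 proved 0.08 Å too short. Around O2 come O2-H3 measuring 1.16 Å in the transition structure and O2-H3 with a bond order of 0.49, and the product has O2-H3 measuring 0.99 Å at the product end of the path. For N9, the reactant has an N9-H9 separation of 1.05 Å at the path's start. Beside it stand N9-H9 measuring 1.10 Å in the transition structure and N9-H9 with a bond order of 0.70. N3-H3 in the transition structure, 1.33 Å, is longer than N9-H9, 1.10 Å. The pyridone oxygen shows O8-C7 with a bond order of 1.39 at the saddle. For the former H9 on O8, the product has an H9-O8 distance of 1.00 Å at the product end. The calculation returns H9-O8 with a bond order of 0.19 in the transition state, with H9-O8 at 1.49 Å at the transition state. The forecast of 1.40 Å for H9-O8 ended up 0.09 Å too short. The potential mimics ωB97M-V in def2-TZVPD. To agree with DFT on steps of this kind, the energy of the saddle point was lowered by three tenths of a kcal/mol.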